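Start with what you can read off the drawing, here for the fluoro member: `F[C:4]([CH:1]=[CH2:9])=[CH2:3].O=C1C=CC(=O)[CH:7]=[C:2]1Br>>O=C1C=CC(=O)[C@@H:7]2[CH2:9][CH:1]=[C:4](F)[CH2:3][C@:2]12Br`. What sits on the atoms that react? On the ring with the two carbonyl groups, C2 carries the bromine and C7 carries a hydrogen, and each of them is joined to a carbonyl carbon. On the diene, C3 and C9 are the two methylene ends, and the two inner carbons are C1 and C4. Which bonds must form? Two of them, C9-C7 and C3-C2, and a new six-membered ring closes. Follow the double bonds around it: C9-C1 and C4-C3 drop to a single bond, C1-C4 rises to a double bond, and C7-C2 drops to a single bond. Now make the one change. Put a methyl group where the fluorine stands and you have the diene `[CH2:9]=[CH:1][C:4](=[CH2:3])C`, with the same ring partner. Where does the change sit? On C4, which forms neither new bond and stands right next to C3, an atom that does.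

What might you make of this? The forecaster reasoned that the diene should push electron density into the ring partner with its two carbonyl groups. It thought that a better donor on the diene should give a lower barrier. The forecaster expected the methyl group to act as a mild donor and enrich both diene ends. The forecaster argued that fluorine would pull density through the bonds and leave a poorer donor. The forecaster concluded that the methyl member would have the lower barrier, and it guessed a figure for the gap.

The level is ωB97M-V/def2-TZVP//B3LYP-D3(BJ)/def2-SVP in the gas phase and the energies are given in electronic energy, unless something else is named; a barrier is counted from the separated molecules. The blind forecast that the methyl member would have the lower barrier holds: the barrier in electronic energy above the separated molecules at ωB97M-V/def2-TZVP//B3LYP-D3(BJ)/def2-SVP in the gas phase for the methyl member, 16.5 kcal/mol, is lower than that for the fluoro member, 18.4 kcal/mol. On the size of the gap, the blind forecast of 2.0 kcal/mol for the gap by which the methyl member would lie below the other, both barriers taken in electronic energy above the separated molecules at ωB97M-V/def2-TZVP//B3LYP-D3(BJ)/def2-SVP in the gas phase, came out 0.1 kcal/mol too large, which counts as a hit. From one member to the other, the barrier in electronic energy above the separated molecules at ωB97M-V/def2-TZVP//B3LYP-D3(BJ)/def2-SVP in the gas phase of the fluoro member lies 1.9 kcal/mol above that of the methyl member. At the level of the geometries, the barrier in electronic energy above the separated molecules at B3LYP-D3(BJ)/def2-SVP in the gas phase for the fluoro member, 12.2 kcal/mol, is higher than that for the methyl member, 10.1 kcal/mol. Where does the step end? The reaction energy in electronic energy between the separate, relaxed molecules of the two sides at ωB97M-V/def2-TZVP//B3LYP-D3(BJ)/def2-SVP in the gas phase for the fluoro member, -45.9 kcal/mol, is higher than that for the methyl member, -47.8 kcal/mol.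

Now go to the transition states. In each member the reacting atoms form a ring of six atoms, and the shape is exo. A word on terms before you ask how far the bonds have come: by bond order is meant the Wiberg bond order in the IAO basis, by charge the IAO charge, at B3LYP-D3(BJ)/def2-SVP. The transition state is early in both members. What about the two forming bonds and the atoms at their ends? The two members are about the same in the mean share of their change in bond order that the two forming bonds have made, the charge on C9, the charge on C7, the charge on C2 and the synchronicity, all at the transition state. Which atom have we skipped? C3, the diene end beside the changed group. The charge on C3 at the transition state of the fluoro member, -0.29 e, is more negative than that at the transition state of the methyl member, -0.25 e. Does that charge go along with the barrier in this pair? In this pair the lower barrier in electronic energy above the separated molecules at ωB97M-V/def2-TZVP//B3LYP-D3(BJ)/def2-SVP in the gas phase goes with the less negative charge on C3 at the transition state.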